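`C/[N:2]=[N+:5](\C)[N-:8]c1c(F)c(F)c(F)c(F)c1F.C[C:1]#[CH:7]`

We start with the ring of five atoms in which the bonds change: N2, N5 and N8 of `C/[N:2]=[N+:5](\C)[N-:8]c1c(F)c(F)c(F)c(F)c1F`, and C1 and C7 of `[CH:7]#[C:1]C`. Let us draw what each atom carries. The three nitrogens stand in a chain. N2 bears a methyl group and has a double bond to N5. N5 bears the second methyl group and a formal positive charge. N8, at the other end of the chain, bears the pentafluorophenyl group and a formal negative charge. In the alkyne, C1 bears a methyl group and C7 a hydrogen.

Two new bonds have to close the ring, one at each end of the nitrogen chain. The two ends differ, and the two alkyne carbons differ too, and that gives us a fork with two pairings. On path 2, N2-C1 forms and N8-C7 forms: `C/[N:2]=[N+:5](\C)[N-:8]c1c(F)c(F)c(F)c(F)c1F.C[C:1]#[CH:7]>>C[N:2]1[N:5](C)[N:8](c2c(F)c(F)c(F)c(F)c2F)[CH:7]=[C:1]1C`. On path 1, N2-C7 forms and N8-C1 forms: `C/[N:2]=[N+:5](\C)[N-:8]c1c(F)c(F)c(F)c(F)c1F.C[C:1]#[CH:7]>>C[N:2]1[N:5](C)[N:8](c2c(F)c(F)c(F)c(F)c2F)[C:1](C)=[CH:7]1`. On both paths N2-N5 drops to a single bond, and the product has a double bond between C1 and C7. The board now holds three open questions. How far have the new bonds come at each transition state? How high is each barrier? And where do the two transition states differ?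

We need a convention before we read any bond, and charges are IAO charges and bond orders are Wiberg bond orders in the IAO basis, at B3LYP-D3(BJ)/def2-SVP. We begin with path 2, where the methyl-bearing carbon meets the methyl-bearing end of the chain. Here N2-C1 stands at 36% of its change in bond order at the transition state of path 2, and N8-C7 stands at 31% of its change in bond order. Now we cross to path 1, where the same carbon meets N8. On this path N2-C7 stands at 41% of its change in bond order at the transition state of path 1, and N8-C1 stands at 24% of its change in bond order. Where do these saddle points stand along the way from reactants to products? In the calculation, the transition state is early in both paths.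

Now we turn to the heights, and the level is ωB97M-V/def2-TZVP//B3LYP-D3(BJ)/def2-SVP in the gas phase and the energies are given in electronic energy, unless something else is named; a barrier is counted from the separated molecules. Both paths set out from the same pair of molecules, and we can put the two barriers side by side: from path 2 to path 1 the barrier in electronic energy above the separated molecules at ωB97M-V/def2-TZVP//B3LYP-D3(BJ)/def2-SVP in the gas phase goes up by 1.6 kcal/mol, from 18.2 kcal/mol to 19.8 kcal/mol. With those numbers on the board, path 2 is favoured over path 1, of the paths computed.

What sets the two transition states apart? We go along the ring atom by atom. N2 takes up a carbon on both paths, and the charge on N2 at the transition state of path 2, -0.21 e, is more negative than that at the transition state of path 1, -0.18 e. At N8, the other end of the chain, the charge on N8 at the transition state of path 2, -0.23 e, is more positive than that at the transition state of path 1, -0.26 e. Next come the alkyne carbons, C1 with its methyl group and C7 with its hydrogen. Path 2 shows -0.01 e on C1 at the transition state of path 2 and -0.23 e on C7. Path 1 shows -0.03 e on C1 at the transition state of path 1 and -0.20 e on C7.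

The two products differ as well: C1 is bonded to N2 in one ring and to N8 in the other. For these two rings, the reaction energy in electronic energy between the separate, relaxed molecules of the two sides at ωB97M-V/def2-TZVP//B3LYP-D3(BJ)/def2-SVP in the gas phase on path 1, -52.9 kcal/mol, is lower than that on path 2, -51.3 kcal/mol. We return to the barriers once more, and the barrier in electronic energy above the separated molecules at B3LYP-D3(BJ)/def2-SVP in the gas phase on path 2, 12.1 kcal/mol, and that on path 1, 12.4 kcal/mol, are about the same.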